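Which bonds have to be made and which broken, and between which labelled atoms? Here is the reaction as drawn, labels and all: `CC[CH:4]=[C:1]=O.FC=[C:3]=[O:2]>>CC[C@@H:4]1[C:1](=O)[O:2]/[C:3]1=C/F`. As drawn, from left to right, this step is a [2+2] cycloaddition of two ketenes to a 4-alkylidene beta-lactone (the diketene type).

Start on the left, and you have two ketenes. In one, C4 carries an ethyl group and a hydrogen and is double-bonded to C1, which bears the ketene oxygen. In the other, O2 is double-bonded to C3, and C3 is double-bonded to a carbon carrying fluorine and a hydrogen. What is new on the right? C4-C3 forms, and C1-O2 forms. What is gone? No pair of atoms parts company; C4-C1 drops to a single bond, and C3-O2 drops to a single bond. The product is a four-membered ring holding one oxygen. C1 is its carbonyl carbon, C4 is a stereocentre with its ethyl group and hydrogen, and C3 is double-bonded to the fluorine-bearing carbon outside the ring.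

A reaction energy is the difference between the separate, relaxed molecules of the two sides; the energies are electronic, in the gas phase; both levels are run on one set of geometries, from B3LYP-D3(BJ)/def2-SVP. From M06-2X/def2-TZVP to ωB97M-V/def2-TZVP this step's reaction energy goes from -40.8 kcal/mol to -42.2 kcal/mol: the reaction energy shifts by -1.4 kcal/mol. Within the class, over 134 counted steps, the shift has its median at -1.9 kcal/mol; -2.5 kcal/mol to -1.3 kcal/mol holds eight of ten; this step is not among those counted; it lies inside that span. Given a further step of the class, take 1.9 kcal/mol off the value at M06-2X/def2-TZVP, and the result estimates that step's reaction energy at ωB97M-V/def2-TZVP, usually to within 0.6 kcal/mol, that span's farthest reach from its median; what the margin covers is the shift's spread among the counted steps, not the error of either level. Applied to this step, the rule turns -40.8 kcal/mol into -42.7 kcal/mol (less 1.9 kcal/mol), against -42.2 kcal/mol at ωB97M-V/def2-TZVP, a gap of 0.5 kcal/mol, inside the margin.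

How often such an estimate holds was counted on some computed cases of the class; for further cases it may hold less often.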